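`C/[N:5]=[N+:4](\C)[N-:9]c1ccccc1.CS[C:1]#[CH:8]`

Two bonds have to be made in this step, N5-C8 and N9-C1, and none is drawn as breaking: `C/[N:5]=[N+:4](\C)[N-:9]c1ccccc1.CS[C:1]#[CH:8]>>CS[C:1]1=[CH:8][N:5](C)[N:4](C)[N:9]1c1ccccc1`. The azimine `C/[N:5]=[N+:4](\C)[N-:9]c1ccccc1` is a chain of three nitrogens, N5, N4 and N9. N5 carries a methyl group and is double-bonded to N4, which carries the second methyl group and the formal positive charge; N9 carries the phenyl ring and the formal negative charge. The alkyne `[CH:8]#[C:1]SC` has its triple bond between C1, which bears the methylthio group, and C8, which bears a hydrogen. C8 joins N5 and C1 joins N9, so a five-membered ring closes, and the product is drawn with no formal charges. N5-N4 drops to a single bond. C8-C1, a triple bond in the alkyne, is a double bond in the product. As drawn, from left to right, this step is a 1,3-dipolar cycloaddition of an azimine to an alkyne.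

The saddle point of this step and the minima on both sides were optimised at B3LYP-D3(BJ)/def2-SVP, and at the saddle point the reacting atoms form a ring of five atoms. Each other level named here is a single point on those same geometries. Two questions are open. How high does the saddle point lie above the separated molecules? How far does that figure differ from level to level? Energies are given in electronic energy at B3LYP-D3(BJ)/def2-SVP in the gas phase, unless something else is named, and a barrier is counted from the separated molecules.

The first single point shares its functional with the level of the geometries and differs in basis set. Set against B3LYP-D3(BJ)/def2-SVP, B3LYP-D3(BJ)/6-31G(d)//B3LYP-D3(BJ)/def2-SVP moves the barrier, counted from the separated molecules, by 0.5 kcal/mol, which counts as about the same, both in electronic energy in the gas phase. The second keeps that basis set and changes the functional. Set against B3LYP-D3(BJ)/def2-SVP, M06-2X/6-31G(d)//B3LYP-D3(BJ)/def2-SVP raises the barrier, counted from the separated molecules, by 2.8 kcal/mol, both in electronic energy in the gas phase. The third changes both functional and basis set. Set against B3LYP-D3(BJ)/def2-SVP, PBE0-D3(BJ)/def2-TZVP//B3LYP-D3(BJ)/def2-SVP raises the barrier, counted from the separated molecules, by 2.9 kcal/mol, both in electronic energy in the gas phase.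

Now the barrier itself, in the same sequence of levels, with the level of the geometries at the head. The barrier in electronic energy above the separated molecules in the gas phase, always with the saddle point and the minima on both sides as optimised at B3LYP-D3(BJ)/def2-SVP, comes to 5.7 kcal/mol at B3LYP-D3(BJ)/def2-SVP, 5.2 kcal/mol at B3LYP-D3(BJ)/6-31G(d), 8.5 kcal/mol at M06-2X/6-31G(d) and 8.6 kcal/mol at PBE0-D3(BJ)/def2-TZVP.

One further question concerns the two ends of the step: what energy separates the azimine and the alkyne from the ring? For the step as drawn, the calculation arrives at a reaction energy in electronic energy between the separate, relaxed molecules of the two sides at B3LYP-D3(BJ)/def2-SVP in the gas phase that comes to -67.3 kcal/mol. In the same sequence as before, the next value is a reaction energy in electronic energy between the separate, relaxed molecules of the two sides at B3LYP-D3(BJ)/6-31G(d)//B3LYP-D3(BJ)/def2-SVP in the gas phase that comes to -65.9 kcal/mol. Then comes a reaction energy in electronic energy between the separate, relaxed molecules of the two sides at M06-2X/6-31G(d)//B3LYP-D3(BJ)/def2-SVP in the gas phase that comes to -70.7 kcal/mol. The last value is a reaction energy in electronic energy between the separate, relaxed molecules of the two sides at PBE0-D3(BJ)/def2-TZVP//B3LYP-D3(BJ)/def2-SVP in the gas phase that comes to -66.0 kcal/mol.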